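`C[c:7]1[cH:8][cH:6]c(=O)o[cH:4]1.FC(F)(F)[C:1]#[CH:3]>>C[C:7]1=[CH:8][C@@H:6]2C(=O)O[C@H:4]1[CH:3]=[C:1]2C(F)(F)F`

`C[c:7]1[cH:8][cH:6]c(=O)o[cH:4]1.C1CC1[C:1]#[CH:3]>>C[C:7]1=[CH:8][C@@H:6]2C(=O)O[C@H:4]1[CH:3]=[C:1]2C1CC1`

Taken from left to right as drawn, each of the two reactions is a Diels-Alder reaction of a 2-pyrone with an alkyne.

The trifluoromethyl member and the cyclopropyl member have the same pyrone on the left-hand side: a six-membered ring of five carbons and one oxygen, with a carbonyl group beside that oxygen and a methyl group on C7. Its partner in the trifluoromethyl member is an alkyne with a trifluoromethyl group on C1 and a hydrogen on C3; in the cyclopropyl member it is an alkyne with a cyclopropyl ring on C1 and a hydrogen on C3. The right-hand side of each reaction is one bridged bicyclic molecule. Its new bonds are C6-C1 and C4-C3, and they close a six-membered ring of carbons, spanned between C4 and C6 by the bridge of carbonyl carbon and ring oxygen. No pair of atoms loses its bond altogether. With alternating bonds drawn in the pyrone, C6-C8 drops to a single bond, C7-C4 drops to a single bond and C8-C7 rises to a double bond; C1-C3 is a triple bond on the left-hand side and a double bond on the right-hand side. The one changed group is the substituent on C1. On both sides it sits directly on C1, an atom whose bonds change.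

What is compared throughout is the electronic reaction energy in the gas phase; reactants and products keep the structures optimised at B3LYP-D3(BJ)/def2-SVP, at whichever level their energy is computed; lower means more negative or less positive, and a lower member is named only where the two differ by more than 1.0 kcal/mol; one definition serves both members: right-hand side less left-hand side, taken between the separate, relaxed molecules of the two sides.

The trifluoromethyl member's reaction energy at B3LYP-D3(BJ)/def2-SVP amounts to -45.9 kcal/mol, the cyclopropyl member's to -38.7 kcal/mol, so that the trifluoromethyl member lies 7.2 kcal/mol lower.

At ωB97M-V/def2-TZVP, -47.7 kcal/mol is computed as the reaction energy of the trifluoromethyl member, -41.1 kcal/mol as that of the cyclopropyl member: a difference of 6.6 kcal/mol, and the trifluoromethyl member lies lower.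

Subtracting the trifluoromethyl member's reaction energy from the cyclopropyl member's gives the energy of a formal exchange: the cyclopropyl member's reaction forwards, the trifluoromethyl member's backwards.

The trifluoromethyl member's reaction energy shifts by -1.8 kcal/mol between B3LYP-D3(BJ)/def2-SVP and ωB97M-V/def2-TZVP; the cyclopropyl member's shifts by -2.4 kcal/mol: the difference goes from +7.2 kcal/mol to +6.6 kcal/mol, a change of 0.6 kcal/mol.

For 550 counted pairs from 320 reactions of the class, one reaction energy shifts by 2.0 kcal/mol and a pair's difference by 0.4 kcal/mol (median sizes); in eight pairs out of ten the difference changes by 0.9 kcal/mol at most; of 430 pairs with a lower member at B3LYP-D3(BJ)/def2-SVP, that member is still the lower at ωB97M-V/def2-TZVP in 405, the other one in none, and the call is too close in 25; the pairs counted for the class include this pair.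

For one more pair from the class, the difference at ωB97M-V/def2-TZVP can be put equal to the one at B3LYP-D3(BJ)/def2-SVP, a rule that is off by 0.9 kcal/mol or less eight times out of ten; in 405 of the 430 ranked pairs the lower member stays the same; a difference changes by 0.4 kcal/mol in the median, a reaction energy on its own shifts by 2.0 kcal/mol: at least twice as much; agreement between the two settings is counted; the accuracy of either level is a separate matter.

This pair's own difference changes by 0.6 kcal/mol between the two settings, within the rule's 0.9 kcal/mol; the ranking is the same both times: the trifluoromethyl member lies lower at B3LYP-D3(BJ)/def2-SVP and at ωB97M-V/def2-TZVP.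

How often such an estimate holds was counted on some computed cases of the class; for further cases it may hold less often.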